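Faced with `Cc1cc(-c2ccoc2)c[n:7][c:1]1[N:8]=[N+:3]=[N-:5]>>Cc1cc(-c2ccoc2)c[n:7]2[c:1]1[n:8][n:3][n:5]2`, the forecaster reasoned that the lone pair of the ring nitrogen N7 would bond to the terminal azide nitrogen N5. As drawn, from left to right, this step is an azide-tetrazole ring closure. In the drawn reactant, N7 is the ring nitrogen beside C1, and the azide chain hangs from C1. The methyl group stands on the other ring carbon beside C1, and the furan ring stands on the carbon opposite C1. Reading along the chain, N8 is bonded to C1, N3 stands in the middle, and N5 is the free end, with a formal positive charge on N3 and a formal negative charge on N5. N7-N5 forms in this step, and it joins that free end to the ring nitrogen. The product carries a five-membered ring fused to the six-membered ring.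

The forecaster assumed that closure would start from a conformer with the azide chain turned toward N7. It reasoned, mistakenly, that the lowest reactant conformer would have the chain turned away, and hence that a conformational penalty would be folded into the barrier; an azidopyridine like this one prefers the chain turned toward the ring nitrogen. The forecaster argued that the methyl and furyl groups would feed electron density into the ring and would make N7 a stronger attacker. Both effects should lower the barrier slightly against an unsubstituted parent. The forecaster reasoned that the barrier would stem from a pyridine ring partly disturbed while the new ring was only forming. The forecaster pictured the forming N7-N5 bond at a length between a nonbonded contact and the finished bond. The transition state should therefore be central, with the azide chain already bending strongly toward the ring. The forecaster concluded with one figure for the barrier and one for the forming bond.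

Now to the calculation. The path has a single stage. Unless the sentence names something else, read every energy as electronic energy at ωB97M-V/def2-TZVP on geometries from B3LYP-D3(BJ)/def2-SVP in the gas phase and every barrier as measured from the reactant at its lowest located minimum. What does the closure cost? With the saddle point and the minima on both sides kept as optimised at B3LYP-D3(BJ)/def2-SVP, the barrier in electronic energy above the reactant at its lowest located minimum in the gas phase comes to 19.9 kcal/mol at B3LYP-D3(BJ)/def2-SVP, 20.7 kcal/mol at M06-2X/6-31G(d), 20.4 kcal/mol at ωB97X-D/6-311+G(d,p), 21.3 kcal/mol at ωB97X-D/def2-SVP and 19.5 kcal/mol at ωB97M-V/def2-TZVP. The blind forecast of 22.0 kcal/mol for the barrier in electronic energy above the reactant at its lowest located minimum at ωB97M-V/def2-TZVP//B3LYP-D3(BJ)/def2-SVP in the gas phase lies 2.5 kcal/mol over the calculated value. The closure as a whole comes out with a reaction energy of -5.7 kcal/mol at ωB97M-V/def2-TZVP//B3LYP-D3(BJ)/def2-SVP in the gas phase, in electronic energy, between the reactant and the product, each at its lowest located minimum.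

How long is the forming bond at the top of the climb? The closed ring shows an N7-N5 distance of 1.35 Å at the product end of the path, set against an N7-N5 distance of 1.99 Å at the transition state. The forecast of 2.05 Å for N7-N5 is 0.06 Å longer than the calculated value and counts as a hit.

For the electronic side, the bond orders are of Wiberg's kind, in the IAO basis and the charges are IAO charges, at B3LYP-D3(BJ)/def2-SVP. How far have the bonds come at that point? The structure there carries a bond order of 0.44 for N7-N5 at the transition state, a bond order of 1.17 for C1-N8 and a bond order of 2.09 for N3-N5. What do the charges on the two reacting nitrogens do along the way? N7 starts at a charge of -0.31 e on N7 at the reactant end of the path and stands at a charge of -0.18 e on N7 at the transition state. N5 starts at a charge of -0.14 e on N5 at the reactant end of the path and stands at a charge of -0.07 e on N5 at the transition state. N7-N5 has made 36% of its change in bond order. As for the position of the transition state on the path, the blind forecast that the transition state would be central does not hold: the transition state is early.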